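`O=[C:7]=[CH:2]F.Fc1cc(F)cc([CH:9]=[O:6])c1>>O=[C:7]1[C@H:2](F)[C@H:9](c2cc(F)cc(F)c2)[O:6]1`

`CC(C)[CH:2]=[C:7]=O.Fc1cc(F)cc([CH:9]=[O:6])c1>>CC(C)[C@H:2]1[C:7](=O)[O:6][C@H:9]1c1cc(F)cc(F)c1`

Each of the two reactions drawn here, read from left to right, is a [2+2] cycloaddition of a ketene with a carbonyl compound to a beta-lactone.

One group separates the two drawings: the fluoro member has a fluorine atom on C2 of the ketene, and the isopropyl member has an isopropyl group on that same carbon. Everything else is shared. In each ketene, C2 also carries one hydrogen and is double-bonded to C7, and C7 is double-bonded to its own oxygen. The partner in both members is one aldehyde: a benzene ring with two fluorine atoms, each meta to the ring carbon that holds the formyl group, whose carbon C9 is double-bonded to O6.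

Two bonds form on the way to the product, C2-C9 and C7-O6. C2-C7 drops to a single bond, and C9-O6 drops to a single bond. No bond breaks outright. The changed group sits directly on C2, and C2 is one end of the new bond to C9.

Each product has a four-membered ring made of C7, C2, C9 and O6. In that ring, C7 keeps its outer oxygen as a carbonyl, C2 holds a hydrogen and the fluorine or isopropyl group, and C9 holds a hydrogen and the fluorinated aryl ring. Each product is drawn as one stereoisomer, with C2 and C9 as its stereocentres.

No lower barrier is named where the two lie within 1.0 kcal/mol; a barrier means, for both members, the height above the separated molecules; each structure is the one optimised at B3LYP-D3(BJ)/def2-SVP, whatever the level of its energy; the kind of energy and the medium stay the same throughout: electronic energy, in the gas phase.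

At B3LYP-D3(BJ)/def2-SVP the barrier is 8.1 kcal/mol for the fluoro member and 18.9 kcal/mol for the isopropyl member; the fluoro member's is the lower by 10.8 kcal/mol.

The barriers at B3LYP-D3(BJ)/def2-TZVP are 10.6 kcal/mol for the fluoro member and 21.7 kcal/mol for the isopropyl member: the two lie 11.1 kcal/mol apart, and the fluoro member has the lower barrier.

The barriers move by +2.5 kcal/mol for the fluoro member and by +2.8 kcal/mol for the isopropyl member between B3LYP-D3(BJ)/def2-SVP and B3LYP-D3(BJ)/def2-TZVP; the isopropyl member's barrier less the fluoro member's makes a gap of +10.8 kcal/mol before the change and of +11.1 kcal/mol after, a move of 0.3 kcal/mol.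

Across 461 counted pairs of 357 reactions in this class, 2.8 kcal/mol is the median size of a barrier's move and 0.4 kcal/mol that of a gap's; eight of ten gaps move by 0.8 kcal/mol or less; counted over the 338 pairs whose gap is called at B3LYP-D3(BJ)/def2-SVP: the same order at B3LYP-D3(BJ)/def2-TZVP in 323, the other order in none, too close to call in 15; the count takes in this pair too.

Should a further pair of this class come up, the gap at B3LYP-D3(BJ)/def2-TZVP is usually found within 0.8 kcal/mol of the gap at B3LYP-D3(BJ)/def2-SVP; the barriers themselves move at least twice as far: 2.8 kcal/mol in the median against 0.4 kcal/mol; these numbers leave aside how near either level comes to the truth.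

This pair's own move of the gap, 0.3 kcal/mol, lies within the 0.8 kcal/mol that covers eight cases of ten; the pair's order holds: the fluoro member has the lower barrier at B3LYP-D3(BJ)/def2-SVP and at B3LYP-D3(BJ)/def2-TZVP.

How often such an estimate holds was counted on some computed cases of the class; for further cases it may hold less often.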